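Which bonds have to be made and changed in `FC(F)[C:9]#[N+:1][S-:6].CC(C)(C)[C:4]#[CH:2]>>CC(C)(C)[c:4]1[s:6][n:1][c:9](C(F)F)[cH:2]1`, between which atoms, and how high is the barrier of this step in two kinds of calculation?

As drawn, from left to right, this step is a 1,3-dipolar cycloaddition of a nitrile sulfide to an alkyne.

Two bonds have to be made, C9-C2 and S6-C4, and no bond breaks as drawn. Two further bonds stay between the same atoms and change in order, C9-N1 and C2-C4.

The nitrile sulfide `FC(F)[C:9]#[N+:1][S-:6]` is a chain of C9, N1 and S6, with a triple bond C9-N1, a formal plus charge on N1 and a formal minus charge on S6. C9 bears a difluoromethyl group, whose carbon carries one hydrogen and two fluorines. The alkyne `CC(C)(C)[C:4]#[CH:2]` has its triple bond C2-C4 at the end of the molecule: C2 carries a hydrogen atom, and C4 carries a tert-butyl group, a quaternary carbon with three methyl groups.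

C9 and S6, the two ends of the chain, are the atoms that reach the alkyne, and N1 between them takes on no new neighbour. The drawn pairing puts C9 on the hydrogen-bearing C2 and S6 on C4, the carbon with the tert-butyl group. No atom is lost, and the two molecules become one.

The product `CC(C)(C)[c:4]1[cH:2][c:9](C(F)F)[n:1][s:6]1` holds a new five-membered ring of S6, N1, C9, C2 and C4, and both formal charges are gone. C9-N1 and C2-C4, triple bonds in the reactants, are now bonds of that ring. S6 now bears C4 beside N1, and C2 bears C9 beside C4.

Geometries from B3LYP-D3(BJ)/def2-SVP; on them electronic energies in the gas phase, barriers from the complex of the two partners. From the separated molecules this step's barrier at B3LYP-D3(BJ)/def2-SVP reads 1.2 kcal/mol; they first bind to a complex 7.6 kcal/mol below them, and from that complex the barriers here are counted. One caution: in a basis of this size each partner borrows the other's basis functions once the two are close, which lowers the complex and the transition state by a few kcal/mol against the separated molecules (basis-set superposition). +0.3 kcal/mol: by so much this step's barrier moves from B3LYP-D3(BJ)/def2-SVP, 8.8 kcal/mol, to B3LYP-D3(BJ)/def2-TZVP, 9.1 kcal/mol. The class's own record, 363 steps computed alike: a median move of +0.5 kcal/mol, eight of ten from -0.4 kcal/mol to +1.0 kcal/mol: this step lies inside that span. The class's median move, +0.5 kcal/mol, is small: what counts on a next step of this class computed alike is the allowance: the barrier at B3LYP-D3(BJ)/def2-SVP with the median added came within 0.9 kcal/mol of the barrier at B3LYP-D3(BJ)/def2-TZVP in eight of ten or more of these steps. For this step the sum is 9.3 kcal/mol and the barrier at B3LYP-D3(BJ)/def2-TZVP 9.1 kcal/mol: 0.2 kcal/mol apart, within the allowance; with nothing added the two barriers lie 0.3 kcal/mol apart; this step is itself among the 363 steps counted.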